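`CC(C)(C)/[CH:6]=[CH:2]/[CH2:3][N:7]=[N+:1]=[N-:4]>>CC(C)(C)[C@@H:6]([CH:2]=[CH2:3])[N:4]=[N+:1]=[N-:7]`

`Fc1cc(F)cc(/[CH:6]=[CH:2]/[CH2:3][N:7]=[N+:1]=[N-:4])c1>>Fc1cc(F)cc([C@@H:6]([N:4]=[N+:1]=[N-:7])[CH:2]=[CH2:3])c1`

Read from left to right, both reactions drawn here are of one class: each is a [3,3]-sigmatropic shift of an allylic azide (Winstein rearrangement).

In both the tert-butyl member and the 3,5-difluorophenyl member, the reacting framework is the same: an azide group is joined through N7 to the methylene carbon C3, and C3 is bonded to C2, which carries a carbon-carbon double bond to C6. The azide chain runs N7, N1, N4, with N1 in the middle and N4 at the free end. In the same step of each reaction, the new bond N4-C6 forms and N7-C3 breaks. C2-C6 drops to a single bond, and C3-C2 rises to a double bond. The one group that is changed stands on C6, an atom that gains a bond: it is a tert-butyl group in the tert-butyl member and a 3,5-difluorophenyl group in the 3,5-difluorophenyl member. The aromatic ring is attached to C6 through one ring carbon, and the two fluorine atoms stand meta to that attachment. In each product, C6 carries a hydrogen, the changed group, the azide group through N4, and a vinyl group made up of C2 and C3. N7 is now the free end of the azide chain, and C3 is a terminal methylene carbon.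

The geometries come from the gas phase for both media; two barriers that lie 1.0 kcal/mol or less apart count as too close to call; both members' barriers are counted from the reactant at its lowest located minimum; every barrier below is an electronic energy at B3LYP-D3(BJ)/def2-SVP. In the gas phase one finds a barrier of 23.5 kcal/mol for the tert-butyl member and of 25.8 kcal/mol for the 3,5-difluorophenyl member: the tert-butyl member has the lower barrier, by 2.3 kcal/mol. In a conductor-like polarizable continuum model of acetonitrile the barrier is 22.0 kcal/mol for the tert-butyl member and 23.9 kcal/mol for the 3,5-difluorophenyl member; the gap is 1.9 kcal/mol, and the lower barrier is the tert-butyl member's. From the gas phase to the conductor-like model of acetonitrile the tert-butyl member's barrier moves by -1.5 kcal/mol and the 3,5-difluorophenyl member's by -1.9 kcal/mol; the gap, the 3,5-difluorophenyl member's barrier less the tert-butyl member's, goes from +2.3 kcal/mol to +1.9 kcal/mol: a move of 0.4 kcal/mol. Among 106 counted pairs that 82 reactions of the class form, a single barrier moves by a median of 1.6 kcal/mol, the gap of a pair by a median of 1.3 kcal/mol, signs left aside; eight of ten gaps stay within 1.9 kcal/mol; where the gap is called in the gas phase, in 92 pairs, the order holds in the conductor-like model of acetonitrile in 88, turns in none and is too close to call in 4; this pair is among those counted. When a further pair of the class is taken up, what the gap is in the gas phase serves as the estimate in the conductor-like model of acetonitrile, and eight of ten stay within 1.9 kcal/mol of that; a single barrier moves further, though by less than twice as much: 1.6 kcal/mol in the median against 1.3 kcal/mol; these numbers leave aside how near the continuum model comes to the truth. Here the gap moves by 0.4 kcal/mol, which is within the allowance of 1.9 kcal/mol; the tert-butyl member has the lower barrier in the gas phase and in the conductor-like model of acetonitrile alike: the order holds.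

How often such an estimate holds was counted on some computed cases of the class; for further cases it may hold less often.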